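I take the step as drawn: `CC(=O)[N-:3][N+:6](C)=[CH2:2].COCC[C:5]#[CH:4]>>COCC[C:5]1=[CH:4][CH2:2][N:6](C)[N:3]1C(C)=O`. The forecaster reasoned that the two reacting ends on the nitrogen side of the drawing would differ strongly. As drawn, from left to right, this step is a 1,3-dipolar cycloaddition of an azomethine imine to an alkyne. Partner A is `[CH2:2]=[N+:6](C)[N-:3]C(C)=O`, which bears C2, N3 and N6, and partner B is `[CH:4]#[C:5]CCOC`, which bears C4 and C5.

I read the drawing atom by atom. C2 is a methylene carbon, doubly bonded to N6. N6 carries a methyl group and a formal positive charge. N3 is bonded to N6, carries the formal negative charge and bears an acetyl group. C4 is the terminal alkyne carbon with its hydrogen. C5 is the internal alkyne carbon and bears a methoxyethyl chain. Two bonds form: C2-C4 and N3-C5. C2-N6 drops to a single bond. C4-C5 is drawn triple on the left and double on the right. The product is a five-membered ring with two adjacent nitrogens. I commit to that much.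

Now the forecast. The forecaster mistook the methylene end C2 for the more nucleophilic terminus, which in an azomethine imine is the end nitrogen, N3. It reasoned that the acyl group should spread the charge of N3 and damp that nitrogen. The forecaster pictured C2-C4 as the more advanced contact at the transition state. It expected N3-C5 to engage later and to stay the longer of the two distances. The forecaster argued that partner A should be reasonably reactive. It reasoned that the alkyne would lack activation. The forecaster guessed a barrier above the complex from that balance. The forecaster reasoned that two pi bonds would become two sigma bonds. It expected a strongly exothermic closure. The forecaster concluded that the transition state should sit early, with both forming bonds still long.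

I go to the calculation and start with the geometry. The optimised structure has C2-C4 measuring 2.16 Å at the transition state. The forecast of 2.15 Å for C2-C4 came out 0.01 Å too short, which counts as a hit. On the nitrogen side I read N3-C5 measuring 2.44 Å. The forecast of 2.55 Å for N3-C5 came out 0.11 Å too long, which counts as a hit. I want a yardstick for these distances. The calculation closes the ring with C2-C4 measuring 1.51 Å at the product end of the path and N3-C5 measuring 1.42 Å.

I need a measure for the bonds themselves. By bond order is meant the Wiberg bond order in the IAO basis, by charge the IAO charge, at B3LYP-D3(BJ)/def2-SVP. How far have they come? I read a bond order of 0.33 for C2-C4 at the transition state and a bond order of 0.20 for N3-C5. The bonds that the partners bring along show a bond order of 1.43 for C2-N6 and a bond order of 2.53 for C4-C5. C2-C4 has covered 33% of the way to its product bond order, and N3-C5 has covered 19% of the way to its product bond order. The two forming bonds have made 26% of their change in bond order on average. The blind forecast that the transition state would be early holds: this is an early transition state. The path has a single stage.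

I still need an energy scale. Unless something else is named, an energy here is an electronic energy with zero-point energy at ωB97M-V/def2-TZVP on geometries from B3LYP-D3(BJ)/def2-SVP in the gas phase and a barrier is counted from the complex of the two partners. Over the whole step the calculation arrives at a reaction energy of -48.9 kcal/mol between the minima at the two ends of the path, in electronic energy with zero-point energy at ωB97M-V/def2-TZVP//B3LYP-D3(BJ)/def2-SVP in the gas phase. What remains is the height of the crest on the way there. Level after level on the same structures (the saddle point and the minima on both sides, from B3LYP-D3(BJ)/def2-SVP), the barrier in electronic energy with zero-point energy above the complex of the two partners in the gas phase reads 13.9 kcal/mol at B3LYP-D3(BJ)/def2-SVP, 14.6 kcal/mol at B3LYP/6-31G(d), 12.9 kcal/mol at B3LYP-D3(BJ)/6-31G(d), 12.3 kcal/mol at PBE0-D3(BJ)/def2-SVP and 16.8 kcal/mol at ωB97M-V/def2-TZVP. The blind forecast of 16.0 kcal/mol for the barrier in electronic energy with zero-point energy above the complex of the two partners at ωB97M-V/def2-TZVP//B3LYP-D3(BJ)/def2-SVP in the gas phase came out 0.8 kcal/mol too low, which counts as a hit.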